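`C/[CH:4]=[CH:9]/C.Fc1c(F)c(F)c([C:10](=[O:3])[O:8][OH:7])c(F)c1F>>C[C@@H:4]1[C@@H:9](C)[O:7]1.Fc1c(F)c(F)c([C:10]([OH:3])=[O:8])c(F)c1F`

`C/[CH:4]=[CH:9]/Br.Fc1c(F)c(F)c([C:10](=[O:3])[O:8][OH:7])c(F)c1F>>C[C@@H:4]1[C@@H:9](Br)[O:7]1.Fc1c(F)c(F)c([C:10]([OH:3])=[O:8])c(F)c1F`

One class holds both reactions shown: taken from left to right as drawn, either one is an epoxidation of an alkene by a peracid (the Prilezhaev reaction).

Both reactions use the same pentafluorinated peracid: C10 bears O3 by a double bond and O8 by a single bond, O8 is bonded to O7, and O7 to H7. Each left-hand side pairs this peracid with an alkene whose double bond joins C4 and C9, and C4 carries a methyl group in both. Each right-hand side holds two molecules: an epoxide, which is a three-membered ring of two carbons and one oxygen, and pentafluorobenzoic acid. In both members, C4-O7 and C9-O7 are new bonds, and O7 is the ring oxygen. H7-O3 is a new bond as well, part of the acid's hydroxyl group. O7-H7 and O7-O8 are lost. C4-C9 drops to a single bond within the ring. In the acid, O8-C10 rises to a double bond and C10-O3 drops to a single bond. The one group that differs between the two reactions stands on C9: a methyl group in the methyl member, a bromine atom in the bromo member. On each side this group sits directly on an atom whose bonds change. On the left-hand side C9 is an alkene carbon; on the right-hand side it is a ring carbon bonded to O7.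

Lower means further towards the negative; at 1.0 kcal/mol or less apart, two reaction energies are too close to call; for both members the reaction energy is taken between the separate, relaxed molecules of the two sides, right-hand side less left-hand side; the reaction energies compared are electronic ones, for the gas phase; reactants and products keep the structures optimised at B3LYP-D3(BJ)/def2-SVP, at whichever level their energy is computed. The reaction energies at M06-2X/def2-TZVP are -57.0 kcal/mol (the methyl member) and -55.7 kcal/mol (the bromo member): the methyl member is lower in reaction energy by 1.3 kcal/mol. At ωB97M-V/def2-TZVP the methyl member shows a reaction energy of -53.7 kcal/mol, the bromo member one of -52.8 kcal/mol: a difference of 0.9 kcal/mol, too close to call. The difference, the bromo member's reaction energy less the methyl member's, is what a formal exchange would cost or give: the bromo member's reaction forwards together with the methyl member's backwards. On going from M06-2X/def2-TZVP to ωB97M-V/def2-TZVP the reaction energy of the methyl member shifts by +3.3 kcal/mol, the one of the bromo member by +2.9 kcal/mol; the difference between the two changes by 0.4 kcal/mol, from +1.3 kcal/mol to +0.9 kcal/mol. For 570 pairs from 412 reactions of the class, signs aside, the median is 3.1 kcal/mol for a reaction energy's shift and 0.1 kcal/mol for a difference's change, and 0.4 kcal/mol bounds the change in eight pairs out of ten; ranking is possible at M06-2X/def2-TZVP for 315 pairs: at ωB97M-V/def2-TZVP the ranking comes out the same in 292, opposite in none, too close to call in 23; this pair was itself counted. For one more pair from the class, take the difference as it stands at M06-2X/def2-TZVP and use that value at ωB97M-V/def2-TZVP: eight pairs out of ten stay within 0.4 kcal/mol; the lower member stays the lower in 292 of 315 pairs that can be ranked; the 0.1 kcal/mol of a difference compares with 3.1 kcal/mol for a reaction energy on its own: at least double; the 0.4 kcal/mol reflects how the differences scatter, not how accurate either level is. For this pair the rule is off by 0.4 kcal/mol, a miss within the 0.4 kcal/mol that covers eight pairs in ten; and a ranking is possible at M06-2X/def2-TZVP (the methyl member lower) but not at ωB97M-V/def2-TZVP.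

How often such an estimate holds was counted on some computed cases of the class; for further cases it may hold less often.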